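Take the drawing and read the groups that sit on the reacting atoms: `CC(=O)[N-:9][N+:5](C)=[CH2:1].COC[CH:2]=[CH2:4]>>COC[C@@H:2]1[CH2:1][N:5](C)[N:9](C(C)=O)[CH2:4]1`. The step drawn here, read from left to right, is a 1,3-dipolar cycloaddition of an azomethine imine to an alkene. What sits on N9? An acetyl group and the formal negative charge. And on its neighbour N5? A methyl group, the formal positive charge and a double bond to C1, a methylene end with two hydrogens. Now the other molecule: what do you find on its double bond? C2 carries one hydrogen and the methoxymethyl group, whose ether oxygen stands one carbon away from C2, and C4 is a methylene end. Which bonds change? Two bonds form, C1-C2 and N9-C4. C1-N5 drops to a single bond, and C2-C4 drops to a single bond. What is new in the product? You now have a five-membered ring of three carbons and two nitrogens. In it, C1 and C4 are methylene groups, C2 is a stereocentre bearing the methoxymethyl group and one hydrogen, N5 bears its methyl group, N9 bears its acetyl group, and neither nitrogen carries a formal charge. Gas phase, electronic energies, barriers from the separated molecules; the geometries come from B3LYP-D3(BJ)/def2-SVP. 5.2 kcal/mol at B3LYP-D3(BJ)/def2-SVP, 9.6 kcal/mol at B3LYP-D3(BJ)/def2-TZVP: this step's barrier moves by +4.4 kcal/mol between the two. The 97 steps of its class computed alike show +4.2 kcal/mol in the median for that change, eight of ten between +3.5 kcal/mol and +5.0 kcal/mol: this step lies inside that span. What carries over to a next step computed alike is the barrier at B3LYP-D3(BJ)/def2-SVP plus the class's median, with an allowance of 0.8 kcal/mol, as an estimate of the barrier at B3LYP-D3(BJ)/def2-TZVP: of the steps counted, eight of ten or more bear that out. Two distances for this step: 4.4 kcal/mol between its barriers at B3LYP-D3(BJ)/def2-SVP and at B3LYP-D3(BJ)/def2-TZVP as they stand, 0.2 kcal/mol once the median is added (9.4 kcal/mol): the latter is within the allowance. This step belongs to the 97 steps counted.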